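`C[C:4](=[CH2:8])[N-:2][N+:3]#[C:6]c1ccc(F)cc1`

We start at the two ends of the chain. C6 carries a fluorophenyl group, and C8 is a bare methylene end, doubly bonded to C4, which also carries a methyl group and N2. N2 bears the formal minus charge, and its neighbour N3 bears the formal plus. Let us write the step out in full: `C[C:4](=[CH2:8])[N-:2][N+:3]#[C:6]c1ccc(F)cc1>>C[C:4]1=[N:2][N:3]=[C:6](c2ccc(F)cc2)[CH2:8]1`. The product `CC1=NN=C(c2ccc(F)cc2)C1` is a five-membered ring with no formal charges. The step drawn here, read from left to right, is a 1,5-electrocyclisation of an N-vinyl nitrile imine.

What has to happen? As drawn, one bond forms, C6-C8. Around it, N2-C4 rises to a double bond, C4-C8 drops to a single bond, and C6-N3 goes from a triple bond to a double bond. N2-N3 is drawn single on both sides, which leaves us asking what the calculation makes of it. Which end brings the negative charge to the new bond? How far has that bond come at the transition state, and what are the other bonds doing by then?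

The charges are IAO charges and the bond orders are of Wiberg's kind, in the IAO basis, at B3LYP-D3(BJ)/def2-SVP. For the charges at the two ends, we have C8 with a charge of -0.39 e at the reactant end of the path and C8 with a charge of -0.38 e at the transition state. Across the gap we meet C6 with a charge of 0.05 e at the reactant end of the path and C6 with a charge of 0.04 e at the transition state.

Now the geometry. The optimised saddle point has C6-C8 at 2.41 Å, set against C6-C8 at 1.51 Å at the product end of the path. We look at the new bond in terms of bond order and find a C6-C8 bond order of 0.32 at the transition state. C6-C8 has made 27% of its change in bond order. This is an early transition state. Around the ring, the same structure carries an N2-C4 bond order of 1.30 at the transition state, a C4-C8 bond order of 1.54 and a C6-N3 bond order of 1.97. For the bond between the two nitrogens, N2-N3, we find an N2-N3 bond order of 1.36. Is there an intermediate stop along the way? Along the path the bonds change in one stage.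

How high is the climb to this point? Barriers are counted from the minimum at the reactant end of the path; unless something else is named they are given in electronic energy, in the gas phase, at ωB97M-V/def2-TZVP//B3LYP-D3(BJ)/def2-SVP. The calculation arrives at a barrier of 12.8 kcal/mol at ωB97M-V/def2-TZVP//B3LYP-D3(BJ)/def2-SVP in the gas phase, in electronic energy, above the minimum at the reactant end of the path. Does a solvent continuum move the figure? The barrier, counted from the reactant at its lowest located minimum, moves by 0.3 kcal/mol, which counts as about the same, on the way from the gas phase into the SMD (solvation model based on density) continuum model of acetonitrile, at B3LYP-D3(BJ)/def2-SVP, in electronic energy. And where does the step end? The ring closes with a -52.3 kcal/mol reaction energy at ωB97M-V/def2-TZVP//B3LYP-D3(BJ)/def2-SVP in the gas phase, in electronic energy, between the minima at the two ends of the path.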